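The two reactants are `CS(=O)(=O)[C:6]([CH:1]=[CH2:5])=[CH2:3]` and `O=C[C:2](Cl)=[CH2:8]`. In the first, a chain of four carbon atoms runs C5, C1, C6, C3, drawn with double bonds at C5-C1 and C6-C3; the methylsulfonyl group sits on the inner carbon C6, and both ends, C5 and C3, are methylene groups. In the second, the double bond C8-C2 joins a methylene end, C8, to a carbon, C2, that bears both a chlorine atom and the aldehyde group. The product `CS(=O)(=O)[C:6]1=[CH:1][CH2:5][CH2:8][C@:2](Cl)(C=O)[CH2:3]1` is a cyclohexene.

Reading the product against the reactants gives the bond changes. C5-C8 forms and C3-C2 forms. C5-C1, C6-C3 and C8-C2 each drop to a single bond, while C1-C6 rises to a double bond. The substituted carbon C2 thus becomes a stereocentre next to C3, and the sulfonyl group ends on the ring double bond. At the saddle point the reacting atoms form a ring of six atoms, in the exo arrangement, with the four-carbon chain s-cis.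

The saddle point and the minima on both sides were optimised at B3LYP-D3(BJ)/def2-SVP; each other level is a single point on those geometries. How high is the barrier at the level of the optimisation, and what does each other level assign to this same step? As to convention, barriers are counted from the separated molecules; unless something else is named they are given in electronic energy, in the gas phase, at B3LYP-D3(BJ)/def2-SVP. The optimisation level itself yields a 7.0 kcal/mol barrier in electronic energy above the separated molecules at B3LYP-D3(BJ)/def2-SVP in the gas phase. Next stands a 17.6 kcal/mol barrier in electronic energy above the separated molecules at B3LYP/def2-SVP//B3LYP-D3(BJ)/def2-SVP in the gas phase. A further single point returns an 11.6 kcal/mol barrier in electronic energy above the separated molecules at M06-2X/6-311+G(d,p)//B3LYP-D3(BJ)/def2-SVP in the gas phase. Two levels remain: one has a 12.9 kcal/mol barrier in electronic energy above the separated molecules at ωB97X-D/def2-SVP//B3LYP-D3(BJ)/def2-SVP in the gas phase. The other has a 14.3 kcal/mol barrier in electronic energy above the separated molecules at ωB97X-D/6-311+G(d,p)//B3LYP-D3(BJ)/def2-SVP in the gas phase.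

The reaction energies can be set out in the same sequence. For ring formation the calculation finds a reaction energy of -51.6 kcal/mol in electronic energy between the separate, relaxed molecules of the two sides at B3LYP-D3(BJ)/def2-SVP in the gas phase. Then comes a reaction energy of -42.8 kcal/mol in electronic energy between the separate, relaxed molecules of the two sides at B3LYP/def2-SVP//B3LYP-D3(BJ)/def2-SVP in the gas phase. It is accompanied by a reaction energy of -53.7 kcal/mol in electronic energy between the separate, relaxed molecules of the two sides at M06-2X/6-311+G(d,p)//B3LYP-D3(BJ)/def2-SVP in the gas phase. The remaining pair comprises a reaction energy of -58.5 kcal/mol in electronic energy between the separate, relaxed molecules of the two sides at ωB97X-D/def2-SVP//B3LYP-D3(BJ)/def2-SVP in the gas phase and a reaction energy of -54.4 kcal/mol in electronic energy between the separate, relaxed molecules of the two sides at ωB97X-D/6-311+G(d,p)//B3LYP-D3(BJ)/def2-SVP in the gas phase.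

What remains is the shift of each barrier against the optimisation level. Going from B3LYP-D3(BJ)/def2-SVP to B3LYP/def2-SVP//B3LYP-D3(BJ)/def2-SVP, in electronic energy in the gas phase, raises the barrier, counted from the separated molecules, by 10.6 kcal/mol. Going from B3LYP-D3(BJ)/def2-SVP to M06-2X/6-311+G(d,p)//B3LYP-D3(BJ)/def2-SVP, in electronic energy in the gas phase, raises the barrier, counted from the separated molecules, by 4.6 kcal/mol. Going from B3LYP-D3(BJ)/def2-SVP to ωB97X-D/def2-SVP//B3LYP-D3(BJ)/def2-SVP, in electronic energy in the gas phase, raises the barrier, counted from the separated molecules, by 5.8 kcal/mol. Going from B3LYP-D3(BJ)/def2-SVP to ωB97X-D/6-311+G(d,p)//B3LYP-D3(BJ)/def2-SVP, in electronic energy in the gas phase, raises the barrier, counted from the separated molecules, by 7.2 kcal/mol.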